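Question: what happens, bond by bond, along the path of `C[N-:5][N+:3]#[C:9]c1ccccc1.CO[C:7]#[CH:8]>>CO[c:7]1[c:9](-c2ccccc2)[n:3][n:5](C)[cH:8]1`, and how high is its barrier?

Two bonds have to be made, C9-C7 and N5-C8; the drawing shows none that breaks. One partner, `C[N-:5][N+:3]#[C:9]c1ccccc1`, has a reacting chain that runs N5, N3, C9: N5 carries the methyl group and a formal negative charge, N3 carries a formal positive charge, and C9 carries the phenyl group and is joined to N3 by a triple bond. The other partner, `[CH:8]#[C:7]OC`, has its triple bond between C7 and C8: C7 carries the methoxy group through its oxygen, and C8 is the terminal carbon with its hydrogen. Joining C9 to C7 and N5 to C8 closes a ring of five atoms, N3, N5, C8, C7 and C9, in `CO[c:7]1[cH:8][n:5](C)[n:3][c:9]1-c1ccccc1`. In that ring the phenyl group stands on C9, the methoxy group on C7 and the methyl group on N5, while C8 keeps its hydrogen. The ring also holds N3-N5, C9-N3 and C7-C8. C9-N3 and C7-C8 are drawn triple in the partners and are ring bonds in the product.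

As drawn, from left to right, this step is a 1,3-dipolar cycloaddition of a nitrile imine to an alkyne.

Energies and bond orders come next, and two conventions go with them. Unless the sentence names something else, read every energy as electronic energy at B3LYP-D3(BJ)/def2-SVP in the gas phase and every barrier as measured from the complex of the two partners. Bond orders are Wiberg bond orders in the IAO basis.

Which distances separate C9 from C7 and N5 from C8, and what energy goes with them?
The point at 1% of the stretch of the path in which the bonds change has an electronic energy at B3LYP-D3(BJ)/def2-SVP in the gas phase of 8.4 kcal/mol above the complex of the two partners, with 2.61 Å for C9-C7 (bond order 0.07), 2.70 Å for N5-C8 (0.06).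

Where does the transition state lie?
The transition state lies at 21% of the stretch of the path in which the bonds change. The two forming bonds have made 15% of their change in bond order at the transition state, on average: by that measure (under 40% early, over 60% late) it is early; where it lies on the way, in per cent of the stretch, is another measure.

How high does it stand?
The calculation gives a barrier of 10.9 kcal/mol at B3LYP-D3(BJ)/def2-SVP in the gas phase, in electronic energy, above the complex of the two partners. Beside it stands a barrier of 12.8 kcal/mol at ωB97M-V/def2-TZVP//B3LYP-D3(BJ)/def2-SVP in the gas phase, in electronic energy, above the complex of the two partners.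

Which lengths and bond orders do C9-C7 and N5-C8 show once the path has passed the transition state?
The point at 25% of the stretch of the path in which the bonds change has an electronic energy at B3LYP-D3(BJ)/def2-SVP in the gas phase of 10.6 kcal/mol above the complex of the two partners, with 2.29 Å for C9-C7 (bond order 0.26), 2.43 Å for N5-C8 (0.22). At 25% of that stretch the path is not yet at its end: the energy there lies 119.6 kcal/mol above the minimum at the product end of the path. The step carries a -109.0 kcal/mol reaction energy at B3LYP-D3(BJ)/def2-SVP in the gas phase, in electronic energy, between the minima at the two ends of the path.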